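Looking at the two structures on our board, the forecaster thought of a terminal carbon carrying a lone pair and an empty orbital at the same atom. Let us write out the step for all of us to read: `c1coc([N+:10]#[C-:5])n1.CS[c:1]1[n:11][n:3][c:2](SC)[n:4][n:6]1>>CS[C@@:1]12[C:5](=[N:10]c3ncco3)[C@@:2](SC)([N:3]=[N:11]1)[N:4]=[N:6]2`. As drawn, from left to right, this step is a [4+1] cycloaddition of an isocyanide to a 1,2,4,5-tetrazine. To fix our names, partner A is `[C-:5]#[N+:10]c1ncco1`, which bears C5 and N10, and partner B is `CS[c:1]1[n:11][n:3][c:2](SC)[n:4][n:6]1`, which bears C1, C2, N3, N4, N6 and N11.

We read the drawing together. In partner A, C5 is the terminal carbon and N10 joins it to the oxazole ring. In partner B, C1 and C2 stand opposite each other in a six-membered ring, and each of them bears a methylthio group. The new bonds are C5-C1 and C5-C2, and C5 ends up bridging the ring. N3-N11 and N6-N4 each rise to a double bond, and C5-N10 drops from a triple to a double bond.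

The forecaster reasoned that the four ring nitrogens would pull density from C1 and C2. It expected these two carbons to be good electrophilic sites for C5. The methylthio groups should donate some density back and raise the barrier somewhat. The oxazolyl group should slightly lower the nucleophilicity of C5. The forecaster judged that losing the special stability of the ring would not be very costly. It guessed a figure for the barrier on this reasoning.

The forecaster reasoned that a linear isocyanide could not approach both ring carbons symmetrically. C5 should lean toward one of them. The forecaster expected C5-C1 to be well advanced and C5-C2 to lag. The forecaster concluded that the transition state would stand in the middle of the path.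

Now we turn to the calculation. Unless the sentence names something else, read every energy as electronic energy with zero-point energy at ωB97M-V/def2-TZVP on geometries from B3LYP-D3(BJ)/def2-SVP in the gas phase and every barrier as measured from the separated molecules. What does it take to bring our two partners to the saddle point? The 1.2 kcal/mol of electronic energy to distort partner A, the 29.2 kcal/mol of electronic energy to distort partner B and the electronic interaction energy of -13.9 kcal/mol between them add up to the barrier of 16.5 kcal/mol in electronic energy above the separated molecules at B3LYP-D3(BJ)/def2-SVP in the gas phase.

Now the height of that saddle point. On the geometries optimised at B3LYP-D3(BJ)/def2-SVP, the saddle point's and those of the minima on both sides, the barrier in electronic energy with zero-point energy above the separated molecules in the gas phase comes to 17.1 kcal/mol at B3LYP-D3(BJ)/def2-SVP, 19.5 kcal/mol at M06-2X/6-311+G(d,p), 22.7 kcal/mol at M06-2X/def2-TZVP, 19.6 kcal/mol at ωB97X-D/def2-SVP and 21.4 kcal/mol at ωB97M-V/def2-TZVP. The blind forecast of 21.0 kcal/mol for the barrier in electronic energy with zero-point energy above the separated molecules at ωB97M-V/def2-TZVP//B3LYP-D3(BJ)/def2-SVP in the gas phase came out 0.4 kcal/mol too low, which counts as a hit. For the step as a whole, we arrive at a -3.3 kcal/mol reaction energy at ωB97M-V/def2-TZVP//B3LYP-D3(BJ)/def2-SVP in the gas phase, in electronic energy with zero-point energy, between the separate, relaxed molecules of the two sides.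

Let us go back to the saddle point and look at its geometry. It is a true saddle, with a single imaginary frequency of 332i cm-1. At one ring carbon, the optimised structure has C5-C1 measuring 1.93 Å at the transition state. The forecast of 2.05 Å for C5-C1 came out 0.12 Å too long, which counts as a hit. At the opposite ring carbon, we read C5-C2 measuring 2.12 Å. The forecast of 2.45 Å for C5-C2 came out 0.33 Å too long.

We need one convention before going on: bond orders are Wiberg bond orders in the IAO basis and charges are IAO charges, at B3LYP-D3(BJ)/def2-SVP. What has happened to the electrons at this point? Here partner A has given up 0.15 e of charge at the transition state, and partner B has taken up 0.15 e of charge at the transition state. On the carbon that bridges, we set -0.02 e on C5 at the reactant end of the path beside 0.12 e on C5 at the transition state.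

Let us look at the ring next, where the saddle point has a bond order of 1.61 for N6-N4 and a bond order of 1.62 for N3-N11. The new bonds stand at a bond order of 0.44 for C5-C1 and a bond order of 0.33 for C5-C2.

How far along are they? C5-C1 has covered 52% of the way to its product bond order, and C5-C2 has covered 37% of the way to its product bond order. On average the two forming bonds stand at 45% of their change in bond order, with a synchronicity of 0.83 at the transition state. That brings us to the place of the saddle point on the path: the blind forecast that the transition state would be central holds: the saddle point is central.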